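`C[C@@]1(C=O)C[C@H:3]2[CH:6]=[N:2][C@@H:8]1[N:5]=[N:7]2`

The bonds to settle here are C3-N7 and N5-C8, and the scheme that carries them is `C[C@@]1(C=O)C[C@H:3]2[CH:6]=[N:2][C@@H:8]1[N:5]=[N:7]2>>C[C@@]1(C=O)C[CH:3]=[CH:6][N:2]=[CH:8]1.[N:7]#[N:5]`. The left side is a single bicyclic molecule with eight ring atoms. Its two bridgehead carbons are C3 and C8, and each carries one hydrogen. Three bridges of two atoms each run between them. One bridge is C6 and N2, joined by a carbon-nitrogen double bond. The second is N7 and N5, joined by a nitrogen-nitrogen double bond. The third is made of two carbons with no label: a methylene attached to C3, and a quaternary carbon attached to C8. That quaternary carbon carries a methyl group and an aldehyde group. The right side shows two molecules: a six-membered ring with one nitrogen in it, and dinitrogen.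

The step drawn here, read from left to right, is a retro-Diels-Alder loss of dinitrogen from the bicyclic adduct of an azine and an alkene.

Two bonds break in this step, C3-N7 and N5-C8, and the scheme shows none forming between atoms that were apart. Those two breaks release N7 and N5 from the bicycle as a free molecule, and N7-N5 rises to a triple bond. The remaining changes are shifts within the ring that stays behind. C3-C6 rises to a double bond. C8-N2 rises to a double bond as well. N2-C6 drops to a single bond.

Now for what sits at the reacting atoms. C3 has its hydrogen, C6 and the methylene, and it keeps all three in the product. C6 carries one hydrogen and no other group. N2 carries no substituent at all. C8 has its hydrogen, N2 and the quaternary carbon, and it keeps those three as well. The two carbons that lose a nitrogen therefore have different neighbours as drawn: a methylene at C3, and a carbon with a methyl group and an aldehyde group at C8. Both of those groups stay on the quaternary carbon from end to end, and the carbon-oxygen double bond of the aldehyde is drawn alike on both sides.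

A bond's progress is the share made of its change in Wiberg bond order from end to end of the path; the energies, electronic, in the gas phase, at B3LYP-D3(BJ)/def2-SVP, count from the minimum at the reactant end of the path. 7.6 kcal/mol is the barrier, -33.0 kcal/mol the reaction energy. At the saddle point C3-N7 measures 1.85 Å (bond order 0.56) and N5-C8 measures 1.79 Å (bond order 0.59). There the two breaking bonds have come 39% of their way on the mean; in its class, 376 steps computed alike, the median is 39% and eight of ten lie between 36% and 42%: this step lies inside that span. Of these steps the half with a reaction energy of -35.3 kcal/mol or under has its saddle points at a median of 38%, the other half at 39%: within a point of each other: in this class the two halves do not part; this step is of the less downhill half. The 167 classes computed alike, cut in three by their median reaction energies: in the most downhill third (-107.9 kcal/mol to -35.0 kcal/mol) the classes' saddle points lie at a median of 26%, in the middle third at 39%, in the third at the uphill end (-7.8 kcal/mol to +38.4 kcal/mol) at 51%; this step's class, at -35.3 kcal/mol, is of the first third; for related steps textbooks know this direction, the more downhill the earlier the saddle point, as the Hammond postulate. In this step's class the bonds have come within 3 points of the class's median in eight of ten or more of the steps: so much to allow for on a next step of the class.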